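As drawn, each reactant is a six-membered unsaturated lactone: `O=[C:9]1[CH2:5][CH:3]=[CH:8][C@H:4](c2ccc(C(F)(F)F)cc2)[O:2]1` and `O=[C:9]1[CH2:5][CH:3]=[CH:8][C@@H:4](c2c(F)c(F)c(F)c(F)c2F)[O:2]1`. Both rings run through O2, C9, C5, C3, C8 and C4, with C9 as the carbonyl carbon and a double bond between C3 and C8. The one change is the group on C4, a 4-(trifluoromethyl)phenyl group in one member and a pentafluorophenyl group in the other. That group therefore stands directly on a reacting atom. C4-O2 breaks and C5-C9 breaks, and the products are carbon dioxide and a diene that carries the aryl ring at its C4 end.

The forecaster reasoned that C4 would pick up positive character at the transition state. It expected a ring that withdraws density from C4 to raise the barrier. It judged the pentafluorophenyl group to be the stronger withdrawer of the two. The forecaster thought that the ortho fluorines would twist that ring out of the plane and weaken its conjugation with the forming double bond. It pictured the 4-(trifluoromethyl)phenyl group lying coplanar with the developing diene. The forecaster concluded that the 4-(trifluoromethyl)phenyl member would have the lower barrier and expected a clear gap between the two.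

Unless something else is named, an energy here is an electronic energy at ωB97M-V/def2-TZVP on geometries from B3LYP-D3(BJ)/def2-SVP in the gas phase, and a barrier is counted from the reactant at its lowest located minimum. The blind forecast that the 4-(trifluoromethyl)phenyl member would have the lower barrier holds: the barrier in electronic energy above the reactant at its lowest located minimum at ωB97M-V/def2-TZVP//B3LYP-D3(BJ)/def2-SVP in the gas phase for the 4-(trifluoromethyl)phenyl member, 45.9 kcal/mol, is lower than that for the pentafluorophenyl member, 48.5 kcal/mol. The barrier in electronic energy above the reactant at its lowest located minimum at ωB97M-V/def2-TZVP//B3LYP-D3(BJ)/def2-SVP in the gas phase of the pentafluorophenyl member lies 2.6 kcal/mol above that of the 4-(trifluoromethyl)phenyl member. As to the margin, the blind forecast of 2.0 kcal/mol for the gap by which the 4-(trifluoromethyl)phenyl member would lie below the other, both barriers taken in electronic energy above the reactant at its lowest located minimum at ωB97M-V/def2-TZVP//B3LYP-D3(BJ)/def2-SVP in the gas phase, came out 0.6 kcal/mol too small, which counts as a hit.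

Now the transition states, where bond orders are Wiberg bond orders in the IAO basis, at B3LYP-D3(BJ)/def2-SVP. The varied group sits on C4. The bond to ask about next is C4-O2, set against C5-C9. At the transition state of the 4-(trifluoromethyl)phenyl member, C4-O2 is further along than C5-C9, and at the transition state of the pentafluorophenyl member, C5-C9 is less advanced than C4-O2. Placing the two structures side by side, the two members are about the same in the C5-C9 distance, the C4-O2 distance, the mean share of their change in bond order that the two breaking bonds have made and the synchronicity, all at the transition state. Along the path, the transition state is central in both members. For the two sides of the overall step, the reaction energy in electronic energy between the separate, relaxed molecules of the two sides at ωB97M-V/def2-TZVP//B3LYP-D3(BJ)/def2-SVP in the gas phase for the 4-(trifluoromethyl)phenyl member, 0.4 kcal/mol, and that for the pentafluorophenyl member, 0.4 kcal/mol, are about the same. Finally, the barrier in electronic energy above the reactant at its lowest located minimum at B3LYP-D3(BJ)/def2-SVP in the gas phase for the pentafluorophenyl member, 40.7 kcal/mol, is higher than that for the 4-(trifluoromethyl)phenyl member, 38.0 kcal/mol.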